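What barrier stands between the two sides of `N#Cc1cc[c:7]([N+:3]#[C-:9])cc1>>N#Cc1cc[c:7]([C:9]#[N:3])cc1`, and what margin belongs on a further reaction of its class?

The step drawn here, read from left to right, is a rearrangement of an isocyanide to a nitrile.

C7-C9 has to form and C7-N3 has to break. These are the two bond changes of the drawn step, and C7 is the atom common to both. One molecule stands on each side of the arrow, and the two sides hold the same atoms.

The reactant is a benzene ring with two substituents para to each other. Six carbon atoms make up that ring, and four of them carry a hydrogen atom. One substituted position carries a cyano group, with its carbon attached to the ring and its nitrogen terminal. This group bears no label and stands unchanged on both sides of the arrow.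

The other substituted position is C7, which carries the isocyano group. C7 has no hydrogen: its three neighbours are two ring carbons and N3. N3 is the atom of the isocyano group attached to the ring. It has two neighbours, C7 and C9, and bears a formal positive charge. C9 is terminal. Its one neighbour is N3, a triple bond joins the two atoms, and C9 bears a formal negative charge. These two formal charges cancel, and the reactant is neutral overall.

The product is a benzene ring with two cyano groups para to each other. The new bond is C7-C9, which joins the ring directly to C9. C9 now bears C7 and N3, N3 is terminal with C9 as its one neighbour, a triple bond joins these two atoms as drawn, and neither atom carries a formal charge.

Counted from the reactant at its lowest located minimum; in this class one molecule passes through the saddle point; all at B3LYP-D3(BJ)/def2-SVP, geometries and harmonic frequencies too, as an ideal gas at 298.15 K and 1 atm.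

The Gibbs free energy of activation is the electronic barrier plus the changes in zero-point energy and thermal enthalpy, plus the entropy term, which is minus the temperature times the change in entropy.

This reaction's barrier: 42.4 kcal/mol in electronic energy, 40.6 kcal/mol in free energy; the correction is -1.8 kcal/mol.

By itself the entropy term is -0.1 kcal/mol: on one molecule's way to the saddle point, translation and nearly all rotation stay as they were.

Four in five of 192 counted reactions of the class show a correction from -1.9 kcal/mol to -1.3 kcal/mol, median -1.5 kcal/mol; here it lies inside that range.

A margin of 0.4 kcal/mol around the electronic barrier less 1.5 kcal/mol took in at least four in five of these reactions: keep it for a further reaction.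

Here: 42.4 kcal/mol less 1.5 kcal/mol leaves 40.9 kcal/mol, against 40.6 kcal/mol computed: 0.3 kcal/mol apart, inside the margin.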